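The forecaster's first thought on seeing `N[c:8]1[n:9][nH:3]c[cH:7]1` and `N[C@H:8]1[N-:9][NH:3]C=[C+:7]1` concerned what the ring gives up. H7 sits on C7 in the reactant and on C8, the carbon that bears the amino group, in the product. C7-H7 breaks and C8-H7 forms, and nothing else in the connectivity is redrawn. As drawn, the product carries a formal negative charge on N9 and a formal positive charge on C7.

What would one have to know to guess the height of the climb? The forecaster reasoned that the reactant enjoys the delocalisation of a cyclic conjugated ring and that the product has given it up. It reasoned that a cation and an anion in one small ring would be poorly screened without a surrounding medium. The forecaster concluded that the product should lie high above the reactant. It also held that a shift of hydrogen between neighbouring carbons would carry a cost of its own, since the hydrogen would have to bridge both carbons in a tight ring of three atoms. From these costs the forecaster guessed its barrier.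

What would one have to know to guess the look of the saddle point? The forecaster argued that a step costing this much energy should have a transition state close to the product in character. It expected H7 to stand closer to C8 than to C7 there. The forecaster assumed that both partial bonds of such a bridge would be stretched, and that the product-like character would push the breaking bond toward the long end of its range and the forming bond toward the short end.

Now the geometry. Where is H7 at the start? The calculation gives C7-H7 measuring 1.09 Å at the reactant end of the path. Where is it at the saddle point? The calculation finds that C8-H7 at the transition state, 1.15 Å, is shorter than C7-H7, 1.75 Å. For scale, the finished bond appears as C8-H7 measuring 1.13 Å at the product end of the path.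

How far have the bonds changed electronically? A convention is needed for that question: charges are IAO charges and bond orders are Wiberg bond orders in the IAO basis, at B3LYP-D3(BJ)/def2-SVP. The calculation then gives C8-H7 with a bond order of 0.72 at the transition state and C7-H7 with a bond order of 0.12. On progress, the two forming and breaking bonds have made 90% of their change in bond order on average. As for the two against each other, C7-H7 and C8-H7 are about equally far along at the transition state, and the path has a single stage. The ring bonds next to the migration respond too, and the calculation shows C8-N9 with a bond order of 1.03 at the transition state and N9-N3 with a bond order of 1.47.

How high is the climb? Another convention comes before the answer: unless something else is named, an energy here is an electronic energy at ωB97M-V/def2-TZVP on geometries from B3LYP-D3(BJ)/def2-SVP in the gas phase, and a barrier is counted from the minimum at the reactant end of the path. The calculation gives a barrier of 90.1 kcal/mol in electronic energy above the minimum at the reactant end of the path at ωB97M-V/def2-TZVP//B3LYP-D3(BJ)/def2-SVP in the gas phase. Where does the path end? It ends at a reaction energy of 89.8 kcal/mol in electronic energy between the minima at the two ends of the path at ωB97M-V/def2-TZVP//B3LYP-D3(BJ)/def2-SVP in the gas phase. Does the choice of functional matter for the height? By the calculation, the same saddle point gives a barrier in electronic energy above the minimum at the reactant end of the path in the gas phase of 92.6 kcal/mol at B3LYP-D3(BJ)/def2-SVP, 92.5 kcal/mol at M06-2X/def2-TZVP and 90.1 kcal/mol at ωB97M-V/def2-TZVP.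

Now the guesses, one at a time. On the character of the saddle point, the blind forecast that the transition state would be late holds: this is a late transition state. On the forming bond, the blind forecast of 1.28 Å for C8-H7 at the transition state came out 0.13 Å too long, which counts as a hit. On the breaking bond, the forecast of 1.42 Å for C7-H7 came out 0.33 Å too short. On the height, the blind forecast of 75.0 kcal/mol for the barrier in electronic energy above the minimum at the reactant end of the path at ωB97M-V/def2-TZVP//B3LYP-D3(BJ)/def2-SVP in the gas phase came out 15.1 kcal/mol too low.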